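We begin at the board with the step as drawn: `CCC[NH2+:3][C@@:2](OC)(C1=C2C(=NC1=O)c1cccc3c(N4CCN(C)CC4)ccc2c13)[O-:11].c1cc[nH:6][c:9](=[O:10])c1>>CCC[NH:3][C@@:2](OC)(C1=C2C(=NC1=O)c1cccc3c(N4CCN(C)CC4)ccc2c13)[OH:11].c1cc[n:6][c:9]([OH:10])c1`.

The forecaster's first thought on seeing these structures was that the pyridone should bridge the two charged atoms of the substrate.

Let us read the board ourselves before we go on. In the substrate, C2 carries N3, which bears a positive charge and the proton H3. C2 also carries O11, which bears a negative charge, along with a methoxy group and a carbon of the fused ring system. The pyridone has H6 on its ring nitrogen N6, and O10 stands on C9, next to N6. On the right of the arrow, O11 bears the former H6 and O10 bears the former H3. Two bonds form, O11-H6 and H3-O10, and two break, N3-H3 and N6-H6.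

The drawing shows a proton relay through 2-pyridone that turns a zwitterionic tetrahedral adduct into the neutral one.

How high should the barrier be? The forecaster reasoned that charge separation across a single carbon should be very costly. It thought that the contacts between the two molecules should place each proton close to its new partner. The forecaster judged that the heavy atoms should need little reorganisation. The forecaster concluded that the substrate should be a shallow minimum and that the climb should be easy.

And what should the two protons look like at the transition state? The forecaster argued that the alkoxide oxygen O11 should be by far the strongest base present. It reasoned that the pyridone N6-H6 bond should be fairly acidic. H6 was therefore expected to sit mostly on O11 at the transition state. The forecaster pictured H3 moving over to O10 as that oxygen gained basicity. H3 should stand near the midpoint at the transition state and somewhat closer to N3.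

With these expectations on the board, we turn to the calculation.

The neural network potential OrbMol v2 gave energies and geometries alike.

Unless something else is named, barriers are counted from the minimum at the reactant end of the path and given in electronic energy, in the gas phase, from OrbMol v2; at that end the molecules lie together as one complex.

How high is the climb, then? We write up a barrier that comes to 2.5 kcal/mol. Only one starting conformer was followed.

The blind forecast of 3.0 kcal/mol for the barrier was 0.5 kcal/mol too high.

For the step as a whole we note a reaction energy of -5.1 kcal/mol between the minima at the two ends of the path, where the products lie together as one complex.

Now we look at the bonds, with one convention beside them: bond orders are Wiberg's, from GFN2-xTB.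

Let us take the proton H6. In the pyridone we write N6-H6 at 1.06 Å at the reactant end of the path and N6-H6 at 1.32 Å at the transition state. On the oxygen side we have O11-H6 at 1.17 Å at the transition state.

The forecast of 1.10 Å for O11-H6 was 0.07 Å too short.

Next comes O11-H6 at 0.99 Å at the product end of the path. Beside these lengths we set an O11-H6 bond order of 0.48 at the transition state and an N6-H6 bond order of 0.39.

Now the other proton, H3, and the oxygen that receives it. O11-H6 at the transition state, 1.17 Å, is shorter than H3-O10, 1.50 Å. Next comes H3-O10 at 1.00 Å at the product end of the path.

Among the heavy atoms we write down a C2-N3 bond order of 0.79 at the transition state and an O10-C9 bond order of 1.40. On the proton itself we read an H3-O10 bond order of 0.18 and an N3-H3 bond order of 0.71.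

That leaves the length of the N3-H3 bond on the board. We write N3-H3 at 1.04 Å at the reactant end of the path and set beside it N3-H3 at 1.09 Å at the transition state.

The forecast of 1.20 Å for N3-H3 was 0.11 Å too long. The potential learned to reproduce ωB97M-V/def2-TZVPD energies and forces. A fit to DFT on like steps lowered the energy of the saddle point by three tenths of a kcal/mol.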